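The reactant `N#Cc1cccc([C@@H:5]2[CH:1]=[CH:7][CH2:9][S:2]2(=O)=O)c1` is a five-membered cyclic sulfone carrying one aryl substituent. Sulfur S2 holds two oxygens and is bonded to two ring carbons, C5 and C9, and these two carbons are not alike. C5 carries one hydrogen and the benzene ring, whose cyano group stands meta to the point of attachment; C9 is a methylene carbon with two hydrogens. The ring's double bond joins C1 and C7, with C1 next to C5 and C7 next to C9. The aryl group therefore sits directly on a carbon bonded to sulfur, and the alkene lies between the two carbons that sulfur holds.

The products are `[CH2:9]=[CH:7]/[CH:1]=[CH:5]/c1cccc(C#N)c1`, an open-chain diene, and sulfur dioxide, `O=[S:2]=O`. The four carbons of the diene run C5, C1, C7, C9: C5 ends up as an alkene carbon bearing the aryl group, and C9 as the terminal methylene. Reading across the reaction, two bonds break, C5-S2 and C9-S2. C5-C1 rises to a double bond, C7-C9 rises to a double bond, and C1-C7 drops to a single bond. S2 leaves with both of its oxygens, and the bonds to those oxygens are not among the bonds that change. The cyano group and the benzene ring are not among the changing parts either.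

The drawings leave two questions open. Where along the path does the transition state lie? And do the two carbon-sulfur bonds change together or one after the other?

To follow the path, two conventions are needed. For the energies, what follows is electronic energy at B3LYP-D3(BJ)/def2-SVP in the gas phase wherever nothing else is named, with each barrier counted from the minimum at the reactant end of the path. For the bonds, the bond orders are of Wiberg's kind, in the IAO basis and the charges are IAO charges.

The part of the molecule to watch is the ring, and in it the two bonds to S2: at 2% of the stretch of the path in which the bonds change the electronic energy at B3LYP-D3(BJ)/def2-SVP in the gas phase is 4.2 kcal/mol above the minimum at the reactant end of the path, with C5-S2 at 1.96 Å (bond order 0.63), C9-S2 at 1.86 Å (0.72). The next place to look is the top of the energy profile. The path has a single stage, and the transition state comes at 46% of the stretch of the path in which the bonds change. Judged by how far the bond changes have come, the transition state is central. The climb to that transition state comes out as a barrier in electronic energy above the minimum at the reactant end of the path at B3LYP-D3(BJ)/def2-SVP in the gas phase that comes to 16.1 kcal/mol. Beside it stands a barrier in electronic energy above the minimum at the reactant end of the path at ωB97M-V/def2-TZVP//B3LYP-D3(BJ)/def2-SVP in the gas phase that comes to 29.7 kcal/mol.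

Toward the product end, the eye returns to the same two bonds to S2: at 76% of the stretch of the path in which the bonds change the electronic energy at B3LYP-D3(BJ)/def2-SVP in the gas phase is 9.4 kcal/mol above the minimum at the reactant end of the path, with C5-S2 at 2.66 Å (bond order 0.09), C9-S2 at 2.66 Å (0.11). The second question remains, and it is best put to each carbon-sulfur bond separately. Taking the two in turn, C5-S2 is half changed at 40% of the stretch of the path in which the bonds change, and C9-S2 is half changed at 47% of that stretch.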